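`O=[C:8]=[CH:3]Br.O=[N+]([O-])c1cccc([CH:7]=[O:2])c1>>O=[N+]([O-])c1cccc([C@H:7]2[C@H:3](Br)[C:8](=O)[O:2]2)c1`

`O=[C:8]=[CH:3]F.O=[N+]([O-])c1cccc([CH:7]=[O:2])c1>>O=[N+]([O-])c1cccc([C@@H:7]2[C@@H:3](F)[C:8](=O)[O:2]2)c1`

The two reactions drawn here belong to one class: read from left to right, each is a [2+2] cycloaddition of a ketene with a carbonyl compound to a beta-lactone.

In the bromo member and the fluoro member alike, the carbonyl partner is one and the same molecule: a benzene ring carrying an aldehyde group and, meta to it, a nitro group. The aldehyde carbon is C7 and its oxygen is O2. The other partner in each member is a ketene, in which a central carbon, C8, is doubly bonded to an oxygen atom on one side and to C3 on the other. C3 bears one hydrogen atom and one halogen atom. Two new bonds form, the same two in both members: C3-C7 joins the end carbon of the ketene to the aldehyde carbon, and C8-O2 joins the central ketene carbon to the aldehyde oxygen. No bond breaks. C3-C8 drops to a single bond, and C7-O2 drops to a single bond. The one group that differs is the halogen: bromine in the bromo member, fluorine in the fluoro member. It sits directly on C3, an atom that gains a bond in the reaction, and it stays there in the product. Each product holds a four-membered ring of three carbon atoms and one oxygen atom. In that ring, C8 keeps its exocyclic oxygen as a carbonyl group, C3 carries the halogen, and C7 carries the nitrophenyl group.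

One set of geometries, from the gas phase, serves both media; the kind of energy and the level stay the same throughout: electronic energy, at B3LYP-D3(BJ)/def2-SVP; either member's barrier starts from the separated molecules; gaps of 1.0 kcal/mol or less are left uncalled. In the gas phase, the bromo member has a barrier of 12.1 kcal/mol and the fluoro member one of 6.3 kcal/mol: the two lie 5.8 kcal/mol apart, and the fluoro member has the lower barrier. The bromo member's barrier stands at 9.7 kcal/mol and the fluoro member's at 5.2 kcal/mol in a conductor-like polarizable continuum model of acetonitrile; the gap is 4.5 kcal/mol, and the lower barrier is the fluoro member's. Between the gas phase and the conductor-like model of acetonitrile the two barriers move by -2.4 kcal/mol (the bromo member) and -1.1 kcal/mol (the fluoro member); the fluoro member's barrier less the bromo member's makes a gap of -5.8 kcal/mol before the change and of -4.5 kcal/mol after, a move of 1.3 kcal/mol. For the 455 pairs counted in this class, which 355 reactions make up, the sizes of the moves have these medians: 0.9 kcal/mol for a barrier, 0.7 kcal/mol for a gap; for eight of ten gaps the move is 1.5 kcal/mol or less; among the 332 pairs with a called gap in the gas phase the order is the same in the conductor-like model of acetonitrile for 306, the other way round for 5 and too close to call for 21; this pair is among those counted. For a further pair of this class, carry the gap over from the gas phase to the conductor-like model of acetonitrile unchanged and allow 1.5 kcal/mol, which covers eight cases of ten; the barriers themselves move somewhat further: 0.9 kcal/mol in the median against 0.7 kcal/mol, less than twice as far; these numbers are on the change of medium alone, not on how true the continuum model is. For this pair the gap's move is 1.3 kcal/mol: within the 1.5 kcal/mol of eight in ten; and the order stands: the lower barrier is the fluoro member's in the gas phase and in the conductor-like model of acetonitrile.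

How often such an estimate holds was counted on some computed cases of the class; for further cases it may hold less often.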